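The two reactions share the chloroalkyne `C#CCl` and differ in one group of the nitrone. The phenyl member is drawn as `c1ccc([N+:3](=[CH2:2])[O-:4])cc1.Cl[C:5]#[CH:7]>>Cl[C:5]1=[CH:7][O:4][N:3](c2ccccc2)[CH2:2]1`, with the nitrone `[CH2:2]=[N+:3]([O-:4])c1ccccc1`; the cyclopropyl member starts from the nitrone `[CH2:2]=[N+:3]([O-:4])C1CC1`. In each, N3 carries a formal positive charge and bears the varied group, O4 carries a formal negative charge, and C2 is a methylene end. On the alkyne, C5 bears the chlorine and C7 a hydrogen. Two bonds form, C2-C5 and O4-C7, and a five-membered ring closes. In the drawn product C2-N3 is a single bond and C5-C7 a double bond. The varied group sits on an atom that gains no bond, next to both C2 and O4.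

The forecaster pictured the reaction as driven by the filled orbital of the dipole meeting the empty orbital of the alkyne. The forecaster reasoned that the cyclopropyl group would behave as an alkyl substituent with a little extra donor character and would raise that filled orbital. The forecaster thought that the phenyl group should pull the filled orbital down by delocalizing density from nitrogen into the ring, mistaking that nitrogen for a donor when in a nitrone it is iminium-like and has no free lone pair. The forecaster expected an added cost for the phenyl member from a partial loss of conjugation at the transition state. The forecaster concluded that the phenyl member would have the higher barrier. The forecaster expected a gap in favor of the cyclopropyl nitrone, sized by a group standing off the bond-forming atoms.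

For the calculation, unless something else is named, an energy here is an electronic energy at ωB97M-V/def2-TZVP on geometries from B3LYP-D3(BJ)/def2-SVP in the gas phase and a barrier is counted from the separated molecules. On the direction of the effect, the blind forecast that the cyclopropyl member would have the lower barrier does not hold: the barrier in electronic energy above the separated molecules at ωB97M-V/def2-TZVP//B3LYP-D3(BJ)/def2-SVP in the gas phase for the phenyl member, 10.7 kcal/mol, is lower than that for the cyclopropyl member, 14.1 kcal/mol. The blind forecast of 2.5 kcal/mol for the gap by which the cyclopropyl member would lie below the other, both barriers taken in electronic energy above the separated molecules at ωB97M-V/def2-TZVP//B3LYP-D3(BJ)/def2-SVP in the gas phase, came out 5.9 kcal/mol too large. In the calculation, the barrier in electronic energy above the separated molecules at ωB97M-V/def2-TZVP//B3LYP-D3(BJ)/def2-SVP in the gas phase of the cyclopropyl member lies 3.4 kcal/mol above that of the phenyl member. The barrier in electronic energy above the separated molecules at B3LYP-D3(BJ)/def2-SVP in the gas phase for the cyclopropyl member, 9.2 kcal/mol, is higher than that for the phenyl member, 5.7 kcal/mol.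

The transition state of each member is the place to look next. The varied group sits on N3, and N3 is bonded to C2. The next bond to ask about is C2-C5. C2-C5 at the transition state of the phenyl member, 2.21 Å, is longer than that bond at the transition state of the cyclopropyl member, 2.15 Å. Then comes O4-C7, on the other side of N3. The optimised structures have O4-C7 at 2.22 Å at the transition state of the phenyl member and O4-C7 at 2.19 Å at the transition state of the cyclopropyl member. The transition state is early in both members. For the progress of the forming bonds, by bond order is meant the Wiberg bond order in the IAO basis, at B3LYP-D3(BJ)/def2-SVP. The two members are about the same in the mean share of their change in bond order that the two forming bonds have made and the synchronicity, all at the transition state.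

The step ends in the chlorinated ring, `ClC1=CON(c2ccccc2)C1` for the phenyl member and `ClC1=CON(C2CC2)C1` for the cyclopropyl member. The reaction energy in electronic energy between the separate, relaxed molecules of the two sides at ωB97M-V/def2-TZVP//B3LYP-D3(BJ)/def2-SVP in the gas phase for the cyclopropyl member, -55.4 kcal/mol, is higher than that for the phenyl member, -57.2 kcal/mol.

Does the C2-C5 distance at the transition state go along with the barrier in this pair?

In this pair the lower barrier in electronic energy above the separated molecules at ωB97M-V/def2-TZVP//B3LYP-D3(BJ)/def2-SVP in the gas phase goes with the longer C2-C5 distance at the transition state.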